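`C1[CH2:6][C@H:9]2[O:4][C@@H:3]12>>C1[CH2:6][CH:3]1[O+:4]=[CH-:9]`

Of the two ring carbons bonded to the epoxide oxygen, does either one show the largest change in charge on the way to the transition state?

As drawn, the starting material is a cyclobutane fused to an epoxide, and the product is a cyclopropane whose oxygen substituent ends in a one-carbon unit with formal charges on oxygen and carbon. C6-C3 forms, while C6-C9 and C9-C3 break.

Atom by atom, the IAO charge, at B3LYP-D3(BJ)/def2-SVP, in e at the reactant end of the path, then at the transition state, then at the product end: O4 -0.41, -0.34, -0.19; C9 0.06, -0.16, -0.12; C6 -0.25, -0.24, -0.28; C3 0.06, 0.14, 0.04.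

C9 is the epoxide carbon that leaves the four-membered ring and stays bonded to O4 alone among the heavy atoms; among the labelled atoms C9 has become more negative by 0.22 e on the way to the transition state, more than any other. Of the whole shift in charge on the labelled atoms about half lies before the transition state.

Bond by bond, the Wiberg order (IAO basis, at B3LYP-D3(BJ)/def2-SVP) at the reactant end of the path, the transition state, the product end: C6-C3 0.01, 0.61, 0.99; C6-C9 0.99, 0.31, 0.01; C9-C3 0.98, 0.39, 0.06; C9-O4 0.94, 0.98, 1.54.

C6 is the methylene group next to C9 in the cyclobutane, and it swaps one epoxide carbon for the other as its ring partner. In the mode that belongs to the single imaginary frequency of 396i cm-1 at the transition state, C6-C9 has the largest share of the stretching of the three forming and breaking bonds: 61%.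

C9 is the one labelled atom at which three of the changing bonds end, two to carbon and one to the oxygen. Added up over the changing bonds that end at one atom, the Wiberg orders at the reactant end of the path, at the transition state and at the product end come to: C9 (C6-C9, C9-C3 and C9-O4): 2.91, 1.68, 1.61, at the transition state neither lowest nor highest by as much as 0.10.

For this cutting of C9 out of the carbon ring, the computed path has a 78.5 kcal/mol barrier in electronic energy above the minimum at the reactant end of the path at ωB97M-V/def2-TZVP//B3LYP-D3(BJ)/def2-SVP in the gas phase.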